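Which bonds have to change in `CC[C@H:9]([CH:4]=[CH2:1])[N+:5](C)(C)[O-:8]>>CC/[CH:9]=[CH:4]\[CH2:1][O:8][N:5](C)C`, and what barrier does the step have?

The bond C1-O8 has to be made and the bond C9-N5 has to be broken. As drawn, from left to right, this step is a [2,3]-Meisenheimer rearrangement of an allylic amine oxide. In the reactant, N5 carries the formal positive charge and two methyl groups, and O8, bonded to it, carries the formal negative charge. C9 is a stereocentre bearing one hydrogen, an ethyl group and the vinyl group, whose inner carbon is C4 and whose terminal methylene carbon is C1. C1-C4 drops to a single bond and C4-C9 rises to a double bond. In the product, O8 links C1 to N5, both formal charges are gone, and C9 is an alkene carbon holding the ethyl group and one hydrogen, with the ethyl group and C1 cis across the new double bond.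

Geometries from B3LYP-D3(BJ)/def2-SVP; on them electronic energies in the gas phase, barriers from the reactant at its lowest located minimum. From B3LYP/def2-SVP to B3LYP-D3(BJ)/def2-SVP this step's barrier goes from 13.9 kcal/mol to 13.7 kcal/mol: by -0.2 kcal/mol. In its class the 91 steps computed alike have a median move of -0.5 kcal/mol; eight of ten moves range from -1.2 kcal/mol to +0.2 kcal/mol: this step lies inside that span. At -0.5 kcal/mol the class's median move adds little, so the allowance matters most; what carries over to a next step computed alike is the barrier at B3LYP/def2-SVP plus the class's median, with an allowance of 0.7 kcal/mol, as an estimate of the barrier at B3LYP-D3(BJ)/def2-SVP: it held in eight of ten or more of these steps. Before anything is added, this step's two barriers stand 0.2 kcal/mol apart; counting the median in, the sum is 13.4 kcal/mol, the distance 0.3 kcal/mol: within the allowance; for this one step adding the median widens the miss. This step does not belong to the 91 steps counted. This step's barrier is better taken from ωB97M-V/def2-TZVP, which on the same geometries gives 24.9 kcal/mol.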